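`CC[C@H:9]1[C:5](=O)[CH:4]=[C:8]1Cl`

Notes to self, reading straight off the drawing. The ethyl group sits on C9, the chlorine on C8 and the carbonyl oxygen on C5, while C4 carries a hydrogen. The drawn step: `CC[C@H:9]1[C:5](=O)[CH:4]=[C:8]1Cl>>CC/[CH:9]=[C:8](\Cl)[CH:4]=[C:5]=O`.

The left-hand molecule holds one ring of four carbons. Going round it, C9 is bonded to C5 and to C8, and C4 sits between C5 and C8. The ring double bond is drawn between C4 and C8. C9 is the one saturated ring carbon, with a hydrogen beside the ethyl group, and it is drawn as a stereocentre. The right-hand molecule is an open chain with C9, C8, C4 and C5 in a row. The ethyl group is on C9, the chlorine is on C8, and C5 has double bonds to its oxygen and to C4. The double bond at C9 and C8 is drawn with a set geometry.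

The step drawn here, read from left to right, is an electrocyclic ring opening of a cyclobutenone to a vinylketene.

Bookkeeping from the two drawings: C5-C9 breaks, and no new bond forms between separate atoms. C4-C8 drops to a single bond. C8-C9 rises to a double bond, and C5-C4 rises to a double bond.

What could be said from the structures alone? The forecaster pictured a four-electron event in which C5 and C9 rotate in the same sense as their bond stretches. The forecaster reasoned that all the bond changes would belong to one pericyclic event. It saw no reason for an intermediate or a hidden second phase, so the path should run through a single transition state.

For the height, the forecaster argued that opening the four-membered ring should help the barrier. It thought of the ethyl group as a simple alkyl donor that should turn outward at no added cost. The forecaster reasoned that the lone pairs of the chlorine should take a little off the barrier. The forecaster inferred its barrier figure from these points. The forecaster also expected the step to be close to thermoneutral. It reasoned that such a step should place the transition state midway between reactant and product.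

Now the path itself. What follows is electronic energy at B3LYP-D3(BJ)/def2-SVP in the gas phase wherever nothing else is named, with each barrier counted from the minimum at the reactant end of the path. The bond orders are of Wiberg's kind, in the IAO basis. The bond to watch all along is C5-C9, the one that opens the ring.

Take one stop on the path. 50% into the stretch of the path in which the bonds change, the electronic energy at B3LYP-D3(BJ)/def2-SVP in the gas phase stands at 22.5 kcal/mol above the minimum at the reactant end of the path; C5-C9 is 2.06 Å long (bond order 0.48).

Where does the transition state lie? The transition state comes at 55% of the stretch of the path in which the bonds change. And the ring bond itself? C5-C9 is half changed at 51% of that stretch. The blind forecast that the transition state would be central holds: judged by how far the bond changes have come, the transition state is central.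

For the climb to the saddle point, the calculation finds a barrier in electronic energy above the minimum at the reactant end of the path at B3LYP-D3(BJ)/def2-SVP in the gas phase that comes to 22.8 kcal/mol. Next to it stands a barrier in electronic energy above the minimum at the reactant end of the path at ωB97M-V/def2-TZVP//B3LYP-D3(BJ)/def2-SVP in the gas phase that comes to 26.2 kcal/mol. As for the height of that climb, the blind forecast of 27.0 kcal/mol for the barrier in electronic energy above the minimum at the reactant end of the path at B3LYP-D3(BJ)/def2-SVP in the gas phase lies 4.2 kcal/mol over the calculated value.

The blind forecast that the path would run in one stage holds: the path has a single stage.

Past the saddle point, keep following C5-C9 and look at how C5 and C9 stand at the last stop worth telling. 96% into the stretch of the path in which the bonds change, the electronic energy at B3LYP-D3(BJ)/def2-SVP in the gas phase stands at 12.0 kcal/mol above the minimum at the reactant end of the path; C5-C9 is 2.50 Å long (bond order 0.10). At 96% of that stretch the path is not yet at its end: the energy there lies 13.8 kcal/mol above the minimum at the product end of the path. The whole step comes to a -1.8 kcal/mol reaction energy in electronic energy between the minima at the two ends of the path at B3LYP-D3(BJ)/def2-SVP in the gas phase.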